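In `C[CH:9]=[O:1]` the carbonyl carbon C9 carries a methyl group and one hydrogen and is double-bonded to O1. In `[CH2:6]=[CH:2]N` the alkene carbon C2 carries the amino group, and its neighbour C6 is an unsubstituted methylene end. The product `C[C@@H:9]1[CH2:6][C@H:2](N)[O:1]1` is a saturated ring of three carbons and one oxygen, in which C9 still bears its methyl group and C2 its amino group. Reading the whole change from `C[CH:9]=[O:1].N[CH:2]=[CH2:6]>>C[C@H:9]1[O:1][C@@H:2](N)[CH2:6]1`, two bonds are made between the partners: C9-C6 forms, joining the carbonyl carbon to the methylene end, and O1-C2 forms, joining the carbonyl oxygen to the carbon that holds nitrogen. Within each partner a double bond is given up: C2-C6 drops to a single bond, and C9-O1 drops to a single bond. At the saddle point the reacting atoms C9, O1, C2 and C6 form a ring of four atoms. The structures fix which bonds change, but they carry no energy. How high does this saddle point lie above the two free molecules? And how much does that height move when the same structures are evaluated with another level of theory? A convention is needed at this point: the level is B3LYP-D3(BJ)/def2-SVP in the gas phase and the energies are given in electronic energy, unless something else is named; a barrier is counted from the separated molecules. The saddle point and the minima on both sides were optimised at that level, and every other value is a single point on those structures. For the climb at the level of the optimisation the calculation gives a 31.4 kcal/mol barrier in electronic energy above the separated molecules at B3LYP-D3(BJ)/def2-SVP in the gas phase. The nearest relative of this level is the one that leaves out the dispersion correction, for which the calculation gives a 35.7 kcal/mol barrier in electronic energy above the separated molecules at B3LYP/def2-SVP//B3LYP-D3(BJ)/def2-SVP in the gas phase. Stated as a difference, at B3LYP-D3(BJ)/def2-SVP, in electronic energy, the D3(BJ) dispersion term lowers the barrier, counted from the separated molecules, by 4.4 kcal/mol. Next come the two levels with another basis set. The calculation gives a 32.8 kcal/mol barrier in electronic energy above the separated molecules at M06-2X/def2-TZVP//B3LYP-D3(BJ)/def2-SVP in the gas phase. Set against the starting value, in electronic energy in the gas phase, the change from B3LYP-D3(BJ)/def2-SVP to M06-2X/def2-TZVP//B3LYP-D3(BJ)/def2-SVP raises the barrier, counted from the separated molecules, by 1.4 kcal/mol. For the remaining level the calculation gives a 31.7 kcal/mol barrier in electronic energy above the separated molecules at ωB97M-V/def2-TZVP//B3LYP-D3(BJ)/def2-SVP in the gas phase. Here, in electronic energy in the gas phase, the change from B3LYP-D3(BJ)/def2-SVP to ωB97M-V/def2-TZVP//B3LYP-D3(BJ)/def2-SVP moves the barrier, counted from the separated molecules, by 0.3 kcal/mol, which counts as about the same.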